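The question: trace the step `FC(F)(F)[C:1]([O:9][C@@H:4](c1ccc(Cl)cc1)[CH:2]=[CH2:8])=[NH:5]>>FC(F)(F)[C:1](=[O:9])[NH:5][CH2:8]/[CH:2]=[CH:4]\c1ccc(Cl)cc1` from its reactant end to its product end, naming the bonds that change and the height of its barrier.

The ring of atoms in which the bonds change has six members, read around it as N5, C1, O9, C4, C2 and C8. At the transition state this ring is a chair: its six atoms lie roughly as in the chair form of cyclohexane. The step drawn here, read from left to right, is a [3,3]-sigmatropic rearrangement of an allylic imidate to an amide (the Overman type).

In the reactant, five links of this ring are drawn, and the sixth, between N5 and C8, is open. C1 carries the trifluoromethyl group and is joined to N5, which bears one hydrogen, by a double bond and to O9 by a single bond. O9 is bonded to C4, which bears the chlorophenyl group and C2. C2 is joined by a double bond to C8, a methylene end.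

In the product, C1 still carries the trifluoromethyl group, now with a double bond to O9 and a single bond to N5. N5 is bonded to C8, C8 to C2 by a single bond, and C2 to C4 by a double bond, with the chlorophenyl group on C4. So N5-C8 forms and O9-C4 breaks. C1-O9 rises to a double bond, and C4-C2 rises to a double bond. N5-C1 drops to a single bond, and C2-C8 drops to a single bond.

As for the figures that follow, unless something else is named, an energy here is an electronic energy at B3LYP-D3(BJ)/def2-SVP in the gas phase and a barrier is counted from the minimum at the reactant end of the path. For the bonds, bond orders are Wiberg bond orders in the IAO basis and charges are IAO charges.

The bonds to watch along the path are N5-C8 and O9-C4. 24% into the stretch of the path in which the bonds change, the electronic energy at B3LYP-D3(BJ)/def2-SVP in the gas phase stands at 26.0 kcal/mol above the minimum at the reactant end of the path; N5-C8 is 2.51 Å long (bond order 0.10), O9-C4 is 1.84 Å long (0.53).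

Where along the path does the transition state of N5-C8 and O9-C4 lie? The transition state comes at 42% of the stretch of the path in which the bonds change. The two forming and breaking bonds have made 44% of their change in bond order at the transition state, on average: by that measure (under 40% early, over 60% late) it is central; where it lies on the way, in per cent of the stretch, is another measure.

How high is the barrier over which O9-C4 breaks and N5-C8 forms? The calculation gives a barrier of 28.5 kcal/mol in electronic energy above the minimum at the reactant end of the path at B3LYP-D3(BJ)/def2-SVP in the gas phase. Beside it, for the same six ring atoms from N5 to C8, stands a barrier of 35.6 kcal/mol in electronic energy above the minimum at the reactant end of the path at ωB97M-V/def2-TZVP//B3LYP-D3(BJ)/def2-SVP in the gas phase.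

Do O9-C4 and N5-C8 change together or one after the other? Along the path N5-C8 lags behind O9-C4. O9-C4 is half changed at 32% of the stretch of the path in which the bonds change, and N5-C8 is half changed at 62% of that stretch. The path has a single stage.

On the far side of the saddle point, the atoms to look at are again N5 and C8, with O9 and C4 beside them. 97% into the stretch of the path in which the bonds change, the electronic energy at B3LYP-D3(BJ)/def2-SVP in the gas phase stands at 2.6 kcal/mol above the minimum at the reactant end of the path; N5-C8 is 1.56 Å long (bond order 0.90), O9-C4 is 2.50 Å long (0.02).

From the point at 97% of that stretch the energy has 24.5 kcal/mol yet to fall to the minimum at the product end of the path. The step has a reaction energy of -21.9 kcal/mol in electronic energy between the minima at the two ends of the path at B3LYP-D3(BJ)/def2-SVP in the gas phase.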